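The bonds to be made and broken stand in `CC(C)(C(F)(F)F)[C:4]#[CH:3].C[BH:1]C>>CC(C)(C(F)(F)F)/[CH:4]=[CH:3]/[B:1](C)C`: B1 attaches to C3, forming C3-B1, while H1 leaves B1, breaking B1-H1, and moves to C4, forming C4-H1. One reactant is a terminal alkyne. C3 is its end carbon and carries a single hydrogen. C4 is the inner carbon of the triple bond, and its only other neighbour is a quaternary carbon bearing two methyl groups and a trifluoromethyl group. No hydrogen stands on C4 in this reactant. The other reactant is dimethylborane, drawn as a free monomer: B1 has three neighbours, namely two methyl carbons and H1. B1 is the only boron atom in the system, and H1 is the only hydrogen on it. In the product, C3 and C4 are joined by a double bond where the alkyne has a triple bond. C3 now bears B1 and its hydrogen, and C4 bears the former H1 and the quaternary carbon, with B1 and the quaternary carbon drawn trans across the double bond.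

We have computed 32 reactions of this reaction's class ourselves and counted them into a card (a summary in numbers, counted over reactions of one class); as drawn, each of them is a hydroboration of an alkyne by a free monomeric borane, boron and hydrogen adding to one side over four centres; all of them pair a terminal alkyne with dimethylborane, or methoxyethyne with catecholborane; for each the path counted is the one that forms the new stereogenic double bond in the (E) form. The setting: electronic energy, ωB97M-V/def2-TZVP//B3LYP-D3(BJ)/def2-SVP, the gas phase; a barrier is measured from the separated molecules. With 1.6 kcal/mol as their median, eight of ten of the card's barriers fall between 0.0 kcal/mol and 3.4 kcal/mol. The card checks itself: one member is left out and estimated by the median of the rest, and so each in turn; the mean miss is 1.6 kcal/mol, and 84% of the members are met within two kcal/mol. Estimated from the other members alone, this reaction's barrier is 1.6 kcal/mol. This reaction's own calculation finds a barrier of 1.3 kcal/mol. This reaction's barrier falls inside the span of eight of ten of the card's barriers. 0.3 kcal/mol too high: so the estimate came out, a miss smaller than the card's mean error of 1.6 kcal/mol. At the saddle point, for C3-B1 the card's middle eight tenths run from 1.74 Å to 1.82 Å, the card's estimate is 1.77 Å, the calculated length 1.79 Å; for C4-H1 the card's middle eight tenths run from 1.85 Å to 1.97 Å, the card's estimate is 1.87 Å, the calculated length 1.90 Å; for B1-H1 the card's middle eight tenths run from 1.23 Å to 1.25 Å, the card's estimate is 1.25 Å, the calculated length 1.24 Å.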